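The groups on and next to the reacting atoms can be read directly from the step as drawn, `Clc1ccc([C:2]#[N+:6][S-:3])cc1.CC(=O)O[CH:5]=[CH2:1]>>CC(=O)O[C@@H:5]1[S:3][N:6]=[C:2](c2ccc(Cl)cc2)[CH2:1]1`. As drawn, from left to right, this step is a 1,3-dipolar cycloaddition of a nitrile sulfide to an alkene.

The left side holds two molecules. The first, `Clc1ccc([C:2]#[N+:6][S-:3])cc1`, is a chain of three heavy atoms, C2, N6 and S3, with a triple bond between C2 and N6, a single bond between N6 and S3, a formal positive charge on N6 and a formal negative charge on S3. A para-chlorophenyl ring is attached at C2, the carbon end of this chain, while S3, the other end, carries no further substituent. The second, `CC(=O)O[CH:5]=[CH2:1]`, is vinyl acetate: C5 and C1 share a double bond, C5 bears one hydrogen and the acetoxy group through its oxygen, and C1 is a methylene end with two hydrogens.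

The right side is a single molecule, `CC(=O)O[C@@H:5]1[S:3][N:6]=[C:2](c2ccc(Cl)cc2)[CH2:1]1`, which has no formal charges. It contains a five-membered ring made of three carbons, one nitrogen and one sulfur. Two bonds form: C2-C1 joins the aryl-bearing carbon of the first molecule to the methylene end of the second, and S3-C5 joins the sulfur to the carbon bearing the acetoxy group. No pair of atoms loses its bond outright. C1-C5 drops to a single bond, and C2-N6 is drawn as a double bond in the product. C1 is now a ring methylene between C2 and C5. C5 holds S3, C1, the acetoxy oxygen and one hydrogen, and it is drawn with a defined configuration.

The comparison is of electronic energies in the gas phase; the geometries come from B3LYP-D3(BJ)/def2-SVP and stay the same at both levels; reaction energies are differences between the separate, relaxed molecules of the two sides. The reaction energy of this step is -37.5 kcal/mol at B3LYP/def2-SVP, -45.9 kcal/mol at B3LYP-D3(BJ)/def2-SVP: the reaction energy shifts by -8.4 kcal/mol. In this class, with 792 steps counted, the median shift is -10.1 kcal/mol, with eight of ten between -11.9 kcal/mol and -8.1 kcal/mol; among those counted, this step lies inside that span. On a further step of the class, its reaction energy at B3LYP/def2-SVP less 10.1 kcal/mol stands for the one at B3LYP-D3(BJ)/def2-SVP; 2.0 kcal/mol is the margin (how far that span reaches from its median); that margin is on the change of level alone. Applied to this step, the rule turns -37.5 kcal/mol into -47.6 kcal/mol (less 10.1 kcal/mol); the value computed at B3LYP-D3(BJ)/def2-SVP is -45.9 kcal/mol; the difference, 1.7 kcal/mol, is inside the margin. With the geometries unchanged, a better level, ωB97M-V/def2-TZVP, gives this step a reaction energy of -54.7 kcal/mol.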